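`CO/[CH:5]=[N:6]/[CH3:1]`

The starting molecule carries a methoxy group and one hydrogen, H5, on C5, and C5 is double-bonded to N6; N6 carries the methyl carbon C1, and H1 is one of the three hydrogens on C1: `CO/[CH:5]=[N:6]/[CH3:1]>>CO[C-:5]=[N+:6]=[CH2:1].[H][H]`. In this step, as in every member of its class, a hydrogen-hydrogen bond forms, two carbon-hydrogen bonds break and a carbon-nitrogen single bond becomes a double bond; the members are steps that start from one molecule, all from two public data sets and recomputed here. For the class it counts which bonds change and which of them share an atom, nothing else in the molecule; no member has more than 7 non-hydrogen atoms.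

The reactant, `[CH3:1]/[N:6]=[CH:5]/OC`, is a small imidate with five non-hydrogen atoms. As drawn, the methoxy group and C1 stand on opposite sides of the carbon-nitrogen double bond, and H5 stands on the same side as C1. H5 and H1 sit on different carbons, with N6 between those two carbons. The C5-H5 bond breaks, the C1-H1 bond breaks, and the new H5-H1 bond makes one molecule of dihydrogen, `[H][H]`. The other product is `[CH2:1]=[N+:6]=[C-:5]OC`. In it, N6-C1 rises to a double bond, N6 stands between two double bonds and bears a formal positive charge, and C5 bears a formal negative charge. C5 now has the methoxy group and no hydrogen, and C1 is a methylene end with two hydrogens.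

Gas phase, electronic energies, barriers from the minimum at the reactant end of the path; the geometries come from B3LYP-D3(BJ)/def2-SVP. This step's barrier reads 79.0 kcal/mol at B3LYP-D3(BJ)/def2-SVP and 85.9 kcal/mol at ωB97M-V/def2-TZVP, a move by +6.9 kcal/mol. Among the 49 steps of its class computed alike the median move is +8.4 kcal/mol; between +6.3 kcal/mol and +10.4 kcal/mol lie eight of ten: this step lies inside that span. The barrier at ωB97M-V/def2-TZVP of a next step computed alike is estimated by its barrier at B3LYP-D3(BJ)/def2-SVP with the class's median added, give or take 2.1 kcal/mol: of the steps counted, eight of ten or more bear that out. This step's own barriers, 79.0 kcal/mol at B3LYP-D3(BJ)/def2-SVP and 85.9 kcal/mol at ωB97M-V/def2-TZVP, differ by 6.9 kcal/mol; the class's median added gives a sum of 87.4 kcal/mol, 1.5 kcal/mol away: within the allowance. The 49 steps counted include this step.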